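In `C[CH2:6][CH:2](C)[C:8](=O)O>>C/[CH:6]=[CH:2]/C.O=[CH:8]O`, C8-H6 has to form, C6-H6 and C2-C8 have to break, and the bond C2-C6 changes its order. What changes in this step is this: a carbon-hydrogen bond forms, a carbon-carbon bond breaks, a carbon-hydrogen bond breaks and a carbon-carbon single bond becomes a double bond; the class of this step holds steps that start from one molecule, taken from two public data sets and computed anew, that share one pattern of such changes with it. For the class it counts which bonds change and which of them share an atom, nothing else in the molecule; no member has more than 10 non-hydrogen atoms. The reactant is a saturated carboxylic acid with five carbons, and every species is drawn neutral. Its carboxyl carbon C8 carries a carbonyl oxygen and a hydroxyl group and is joined to C2. C2 bears a methyl group, one hydrogen and C6; these, with C8, make four different groups, and the drawing gives C2 no configuration. C6 bears a methyl group and two hydrogens, one of them H6. C2 and C6 are adjacent, so the carboxyl group and H6 stand on neighbouring carbons. In this step C6-H6 breaks, C2-C8 breaks and the new bond C8-H6 forms, with H6 passing from C6 to C8. C2-C6 rises to a double bond. At the saddle point C2, C6, H6 and C8 form a ring of four atoms. The products are two molecules: the butene `C/[CH:6]=[CH:2]/C`, in which C2 and C6 each bear one methyl group and one hydrogen, with the methyl groups trans across the new double bond, and formic acid `O=[CH:8]O`, in which C8 bears the former H6 in the place of C2. Geometries from B3LYP-D3(BJ)/def2-SVP; on them electronic energies in the gas phase, barriers from the minimum at the reactant end of the path. 99.5 kcal/mol at B3LYP-D3(BJ)/def2-SVP, 99.8 kcal/mol at ωB97M-V/def2-TZVP: this step's barrier moves by +0.3 kcal/mol between the two. Of its class 309 steps are computed alike: for them that move has a median of +2.7 kcal/mol, and eight of ten lie between +0.1 kcal/mol and +5.4 kcal/mol: this step lies inside that span. An estimate for a next step of the class computed alike: its barrier at B3LYP-D3(BJ)/def2-SVP and the class's median on top, 2.7 kcal/mol either way, for the barrier at ωB97M-V/def2-TZVP; eight of ten or more of the counted steps bear that out. Taken as it is, this step's barrier at B3LYP-D3(BJ)/def2-SVP misses the one at ωB97M-V/def2-TZVP by 0.3 kcal/mol; the class's median added gives a sum of 102.2 kcal/mol, 2.4 kcal/mol away: within the allowance; for this one step adding the median widens the miss. This step is one of the 309 steps counted.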